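`COC(OC)[C:9](=[CH2:1])[CH2:2][S@@:7](C)=[O:6]>>COC(OC)[C:9]([CH2:1][O:6][S:7]C)=[CH2:2]`

`COC(=O)C[C:9](=[CH2:1])[CH2:2][S@@:7](C)=[O:6]>>COC(=O)C[C:9]([CH2:1][O:6][S:7]C)=[CH2:2]`

The two reactions shown share their class: either one, taken from left to right as drawn, is a [2,3]-sigmatropic rearrangement of an allylic sulfoxide or selenoxide (the Mislow-Evans type).

One group on C9 is all that separates the two structures: the dimethoxymethyl member carries a carbon with two methoxy groups there, and the (methoxycarbonyl)methyl member carries a methylene that holds a methyl ester. On the left-hand side of each reaction stands an allylic sulfoxide: C9 has a double bond to the methylene end C1 and a single bond to C2, and C2 is bonded to S7, which holds a methyl group and the oxygen O6. On the right-hand side stands an isomer, in which C1 is bonded to O6, O6 to S7, and C2 is now the methylene end. In both reactions the right-hand side has the new bond C1-O6 and has lost C2-S7. The carbon-carbon double bond is drawn at C1-C9 on the left and at C9-C2 on the right, and S7-O6 is drawn double on the left and single on the right. The changed group stands on C9 on each side, an atom whose bonds change. In the dimethoxymethyl member its two oxygens lie one atom out from the carbon on C9; in the (methoxycarbonyl)methyl member the ester carbon lies one atom out from the methylene on C9.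

Gas phase and electronic energy are common to the four reaction energies; lower means more negative or less positive, and a lower member is named only where the two differ by more than 1.0 kcal/mol; reactants and products keep the structures optimised at B3LYP-D3(BJ)/def2-SVP, at whichever level their energy is computed; right-hand side less left-hand side, taken between the reactant and the product, each at its lowest located minimum: that is either member's reaction energy.

Taken at M06-2X/def2-TZVP, the reaction energy is -0.9 kcal/mol in the dimethoxymethyl member's case and -0.3 kcal/mol in the (methoxycarbonyl)methyl member's: a difference of 0.6 kcal/mol, too close to call.

For the reaction energy at ωB97M-V/def2-TZVP the calculation returns 0.7 kcal/mol for the dimethoxymethyl member and 2.1 kcal/mol for the (methoxycarbonyl)methyl member: the dimethoxymethyl member is lower in reaction energy by 1.4 kcal/mol.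

The difference, the (methoxycarbonyl)methyl member's reaction energy less the dimethoxymethyl member's, is itself a reaction energy: that of a formal exchange, the (methoxycarbonyl)methyl member's reaction run forwards and the dimethoxymethyl member's run backwards.

Between M06-2X/def2-TZVP and ωB97M-V/def2-TZVP the shifts in reaction energy are +1.6 kcal/mol for the dimethoxymethyl member, +2.4 kcal/mol for the (methoxycarbonyl)methyl member; the difference reads +0.6 kcal/mol at M06-2X/def2-TZVP and +1.4 kcal/mol at ωB97M-V/def2-TZVP and so changes by 0.8 kcal/mol.

In this class, where 155 pairs of 130 reactions are counted, by size, reaction energies shift by 1.7 kcal/mol in the median and differences change by 0.3 kcal/mol; eight in ten differences change by no more than 0.5 kcal/mol; for the 96 pairs that can be ranked at M06-2X/def2-TZVP, the ranking at ωB97M-V/def2-TZVP is the same in 83, reversed in none and too close to call in 13; the pairs counted for the class include this pair.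

Looking ahead to the next pair of this class, take the difference as it stands at M06-2X/def2-TZVP and use that value at ωB97M-V/def2-TZVP: eight pairs out of ten stay within 0.5 kcal/mol; the ranking is kept in 83 of 96 ranked pairs; single reaction energies are shifted at least twice as much, 1.7 kcal/mol against 0.3 kcal/mol in the median; the accuracy of either level is not what these counts test.

In this pair the difference changes by 0.8 kcal/mol, outside the rule's 0.5 kcal/mol; no ranking can be given at M06-2X/def2-TZVP; at ωB97M-V/def2-TZVP the dimethoxymethyl member is the lower.

How often such an estimate holds was counted on some computed cases of the class; for further cases it may hold less often.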